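At the reactant end of the path two separate molecules lie side by side, and every bond is still as drawn. The first is `[CH:8]#[N+:6][O-:1]`, a chain of three heavy atoms in which the terminal carbon C8 carries one hydrogen, the central nitrogen N6 bears a formal positive charge and the terminal oxygen O1 a formal negative charge. The second is `O=C(C1CC1)[CH:4]=[CH2:5]`, a ketone whose carbonyl carbon is bonded on one side to a cyclopropyl ring and on the other to the alkene carbon C4; the alkene ends in the methylene carbon C5. The product is `O=C(C1CC1)[C@@H:4]1[CH:8]=[N:6][O:1][CH2:5]1`, a ring of five atoms made up of C4, C8, N6, O1 and C5, with the cyclopropyl ketone group attached at C4.

Comparing the two ends gives the list of changes. C8-C4 forms and O1-C5 forms, so each end of the three-atom chain is joined to one alkene carbon. The triple bond C8-N6 drops to a double bond. The double bond C4-C5 drops to a single bond. The carbonyl group and the cyclopropyl ring are drawn alike on both sides. At the transition state the reacting atoms form a ring of five atoms, and the ketone's carbonyl group is s-trans to the reacting double bond C4-C5.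

Three things remain open. Where on the path does the transition state lie? How high is it? Do the bonds change in one go, or with a pause between them?

Two conventions are needed for the journey: by bond order is meant the Wiberg bond order in the IAO basis, and energies are given in electronic energy at B3LYP-D3(BJ)/def2-SVP in the gas phase, unless something else is named, and a barrier is counted from the complex of the two partners.

The thing to look at on the way up is the pair of gaps C8-C4 and O1-C5 that the new ring must close. In the computed path, 26% into the stretch of the path in which the bonds change, the electronic energy at B3LYP-D3(BJ)/def2-SVP in the gas phase stands at 12.9 kcal/mol above the complex of the two partners; C8-C4 is 2.33 Å long (bond order 0.18), O1-C5 is 2.36 Å long (0.17).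

The next matter is the position of the top. According to the calculation, the transition state lies at 36% of the stretch of the path in which the bonds change. In terms of bonding, judged by how far the bond changes have come, the transition state is early.

The height of that top is a barrier in electronic energy above the complex of the two partners at B3LYP-D3(BJ)/def2-SVP in the gas phase that comes to 14.0 kcal/mol. An energy evaluation on the same geometry yields a barrier in electronic energy above the complex of the two partners at ωB97M-V/def2-TZVP//B3LYP-D3(BJ)/def2-SVP in the gas phase that comes to 16.5 kcal/mol.

Beyond the top the question of the sequence of events comes up. For the carbon-carbon contact, C8-C4 is half changed at 49% of the stretch of the path in which the bonds change. For the oxygen-carbon contact, O1-C5 is half changed at 55% of that stretch. As to the form of the whole course, along the path the bonds change in one stage.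

What is left to inspect is the product end, where the two contacts are ring bonds of the heterocycle and the energy is counted against the same zero. There, 97% into the stretch of the path in which the bonds change, the electronic energy at B3LYP-D3(BJ)/def2-SVP in the gas phase stands at 26.5 kcal/mol below the complex of the two partners; C8-C4 is 1.55 Å long (bond order 0.94), O1-C5 is 1.65 Å long (0.84).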